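What has to be known first is what the drawing shows: `C1CC1[N+:9](=[CH2:6])[O-:8].c1cc(C[C:2]#[CH:4])co1>>c1cc(C[C:2]2=[CH:4][CH2:6][N:9](C3CC3)[O:8]2)co1`. The forecaster thought first of an unactivated alkyne meeting a simple nitrone. From that pairing a barrier was expected to lie above that of an electron-poor alkene and below anything that needs bond cleavage. The forecaster reasoned that the furylmethyl group would act as a saturated spacer at C2 that would neither conjugate with the triple bond nor activate it. That group was expected to hold the oxygen back from C2, so the carbon-oxygen distance should stay the longer one at the transition state. The forecaster argued that both distances should stay well above their final bond lengths. The forecaster concluded that the transition state should lie early, since ring formation should be strongly exothermic and both distances should stay long.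

What has to be settled about the step itself? As drawn, from left to right, this step is a 1,3-dipolar cycloaddition of a nitrone to an alkyne. Partner A is `[CH2:6]=[N+:9]([O-:8])C1CC1`, which bears C6, O8 and N9, and partner B is `[CH:4]#[C:2]Cc1ccoc1`, which bears C2 and C4. Two bonds form, C6-C4 and O8-C2, while C6-N9 drops to a single bond and C4-C2 drops from a triple to a double bond. The product holds a five-membered ring of C2, C4, C6, N9 and O8, with the furylmethyl group on C2 and the cyclopropyl group on N9.

What do the two new contacts measure at the saddle point? The optimised structure has C6-C4 measuring 2.13 Å at the transition state. The forecast of 2.18 Å for C6-C4 turned out 0.05 Å too long, which counts as a hit. At the oxygen end stands O8-C2 measuring 2.18 Å. The forecast of 2.30 Å for O8-C2 turned out 0.12 Å too long, which counts as a hit. What are these distances to become? The closed ring has C6-C4 measuring 1.51 Å at the product end of the path and O8-C2 measuring 1.37 Å.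

What does it cost to reach the saddle point? Energies are given in enthalpy at ωB97X-D/def2-TZVP//B3LYP-D3(BJ)/def2-SVP in the gas phase and a barrier is counted from the complex of the two partners, unless something else is named. The calculation gives a barrier of 19.5 kcal/mol in enthalpy above the complex of the two partners at ωB97X-D/def2-TZVP//B3LYP-D3(BJ)/def2-SVP in the gas phase. The blind forecast of 14.0 kcal/mol for the barrier in enthalpy above the complex of the two partners at ωB97X-D/def2-TZVP//B3LYP-D3(BJ)/def2-SVP in the gas phase turned out 5.5 kcal/mol too low. And the two ends of the path, how do they compare? Their difference is a -40.5 kcal/mol reaction energy in enthalpy between the minima at the two ends of the path at ωB97X-D/def2-TZVP//B3LYP-D3(BJ)/def2-SVP in the gas phase. Is there anything between those ends? The path has a single stage. Which pair of frontier orbitals stands closer in energy? The gap from the HOMO of partner A to the LUMO of partner B at B3LYP-D3(BJ)/def2-SVP, 6.3 eV, is larger than the gap from the HOMO of partner B to the LUMO of partner A at B3LYP-D3(BJ)/def2-SVP, 5.7 eV.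

What can be counted at the saddle point beyond distances? Bond orders are Wiberg bond orders in the IAO basis and charges are IAO charges, at B3LYP-D3(BJ)/def2-SVP. Has charge moved between the partners? The transition state carries a net charge of 0.01 e on partner A at the transition state and a net charge of -0.01 e on partner B at the transition state. How far have the bonds come? The saddle point has C6-C4 with a bond order of 0.38 at the transition state and O8-C2 with a bond order of 0.28. The bonds of the old framework stand at C6-N9 with a bond order of 1.38, C4-C2 with a bond order of 2.49 and N9-O8 with a bond order of 1.23. C6-C4 has covered 37% of the way to its product bond order, and O8-C2 has covered 27% of the way to its product bond order. On average the two forming bonds stand at 32% of their change in bond order. The blind forecast that the transition state would be early holds: this is an early transition state.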